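Start with the groups, read straight off the drawing: `CC(C)[C:1](=[O:7])[CH:6]=[C:3]=[O:4].C[C:5]#[CH:8]>>CC(C)[c:1]1[o:7][cH:8][c:5](C)[c:3](=[O:4])[cH:6]1`. An isopropyl group sits on C1, the ketone carbon, which is double-bonded to O7. C1 is also joined to C6, a carbon with one hydrogen on it. C6 is double-bonded to C3, the ketene carbon, and C3 carries O4 as its oxygen. In `CC(C)[C:1](=[O:7])[CH:6]=[C:3]=[O:4]`, then, the isopropyl group is the one carbon substituent on the chain O7, C1, C6, C3, O4. The partner `[CH:8]#[C:5]C` is a terminal alkyne: C5 and C8 share the triple bond, a methyl group sits on C5, and one hydrogen sits on C8. The product `C[c:5]1[cH:8][o:7][c:1](C(C)C)[cH:6][c:3]1=[O:4]` has a six-membered ring made of C1, O7, C8, C5, C3 and C6. On that ring the isopropyl group stays on C1, the methyl group stays on C5, and O4 stays on C3 as the carbonyl oxygen. C6 and C8 each carry one hydrogen.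

The step drawn here, read from left to right, is a [4+2] cycloaddition of an alpha-oxoketene with an alkyne to a 4H-pyran-4-one.

What has to happen to get from left to right? Two bonds form, and both join one molecule to the other. O7-C8 forms between the ketone oxygen and the alkyne carbon with the hydrogen on it. C3-C5 forms between the ketene carbon and the alkyne carbon with the methyl group on it. Neither C3 nor C5 carries a hydrogen, and C5 is the one of the two with a carbon substituent beyond the reacting atoms. O7 stands on the carbon that bears the isopropyl group. Nothing breaks outright as drawn. The remaining changes run around the ring: O7-C1 drops to a single bond, C1-C6 rises to a double bond, and C6-C3 drops to a single bond. C8-C5 goes from triple to double. In the product, O7 is bonded to both C1 and C8, and C3 is bonded to both C6 and C5.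

Counted from the complex of the two partners, the energies are electronic, at B3LYP-D3(BJ)/def2-SVP in the gas phase; how far a bond has come is measured by the share made of its change in Wiberg bond order from end to end of the path. 21.7 kcal/mol is the barrier, -58.5 kcal/mol the reaction energy. The saddle point has O7-C8 at 2.19 Å (bond order 0.20) and C3-C5 at 2.13 Å (bond order 0.31). The 286 steps of its class, computed alike, have a median of 24% for how far the two forming bonds have come at the saddle point, and eight of ten lie between 15% and 27%; here it is 24% on the mean: this step lies inside that span. Up to a reaction energy of -58.4 kcal/mol, their median, these steps make up the more downhill half, with saddle points at a median of 23%; the other half at 25%: in this class the bonds have come less far at the saddle points of the more downhill steps; this step is of the more downhill half. Its class beside two others computed alike, in the order of their median reaction energies; each gives that median and the median of how far the bonds have come at the saddle points: this step's own class, 286 steps: -58.4 kcal/mol, 24%; 165 steps of the kind a [3,3]-sigmatropic rearrangement of an allylic cyanate or thiocyanate to an isocyanate or isothiocyanate: -29.7 kcal/mol, 38%; 115 steps of the kind a retro-Diels-Alder loss of an alkene from a bicyclooctadiene to an arene: -5.2 kcal/mol, 51%. In 0 of every 100 steps of this step's class the bond that stands in O7-C8's place is further along at the saddle point than the one in C3-C5's, in 66 the other way round; in 34 the two are level or no call can be made; for this step no call can be made. In this step's class the bonds have come within 9 points of the class's median in eight of ten or more of the steps: so much to allow for on a next step of the class; less far the more downhill that next step is.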